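Which of the several numbers quoted for this one saddle point is the barrier of the step?

Good question, and we begin with the drawing: `CC(C)(c1ccccc1F)[C:9]#[CH:2].C[S:4][OH:1]>>CC(C)(c1ccccc1F)/[CH:9]=[CH:2]/[S@@:4](C)=[O:1]`. C9, the inner carbon of the triple bond, carries a carbon with two methyl groups and a fluorinated benzene ring. C2, the outer carbon, carries a hydrogen. On the other molecule, S4 carries a methyl group and O1, and O1 carries H1. In the product the former H1 is bonded to C9 and S4 to C2, and O1 is doubly bonded to S4. Two bonds form, C9-H1 and C2-S4, and O1-H1 breaks. C9 and C2 are joined by a double bond on the right.

As drawn, from left to right, this step is a syn addition of a sulfenic acid to an alkyne over five centres, giving the vinyl sulfoxide.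

Two questions lie open. How high is the saddle point above the two separated molecules? And how does that height change as we change what we call energy?

The level is ωB97M-V/def2-TZVP//B3LYP-D3(BJ)/def2-SVP in the gas phase and the energies are given in electronic energy, unless something else is named; a barrier is counted from the separated molecules. Start from the bare number: the step has a 15.0 kcal/mol barrier at ωB97M-V/def2-TZVP//B3LYP-D3(BJ)/def2-SVP in the gas phase, in electronic energy, above the separated molecules. Let us walk from that number through the other kinds, one at a time, and keep the same saddle point throughout.

Next stands a 13.6 kcal/mol barrier at ωB97M-V/def2-TZVP//B3LYP-D3(BJ)/def2-SVP in the gas phase, in electronic energy with zero-point energy, above the separated molecules. Enthalpy comes after it, with a 13.0 kcal/mol barrier at ωB97M-V/def2-TZVP//B3LYP-D3(BJ)/def2-SVP in the gas phase, in enthalpy, above the separated molecules. Free energy is the next kind, and its harmonic form gives a 25.9 kcal/mol barrier at ωB97M-V/def2-TZVP//B3LYP-D3(BJ)/def2-SVP in the gas phase, in free energy (harmonic, 1 atm), above the separated molecules. Seen as a shift, the barrier, counted from the separated molecules, rises by 10.9 kcal/mol when free energy (harmonic, 1 atm) takes the place of electronic energy at B3LYP-D3(BJ)/def2-SVP in the gas phase. The low modes can be treated another way, and that treatment brings a 26.8 kcal/mol barrier at ωB97M-V/def2-TZVP//B3LYP-D3(BJ)/def2-SVP in the gas phase, in free energy (low modes after Grimme, 1 atm), above the separated molecules.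

The last thing to vary is the standard state. The standard state of a dissolved species is the fixed concentration at which its free energy is counted. On that footing the harmonic form gives a 24.0 kcal/mol barrier at ωB97M-V/def2-TZVP//B3LYP-D3(BJ)/def2-SVP in the gas phase, in free energy (harmonic, 1 M), above the separated molecules, and the low-mode treatment gives a 24.9 kcal/mol barrier at ωB97M-V/def2-TZVP//B3LYP-D3(BJ)/def2-SVP in the gas phase, in free energy (low modes after Grimme, 1 M), above the separated molecules.

Each of these numbers is correct for the kind of energy it names, and each is a barrier of this one saddle point.

Where does the step lead? The step ends with a -16.4 kcal/mol reaction energy at B3LYP-D3(BJ)/def2-SVP in the gas phase, in electronic energy, between the minima at the two ends of the path. The path closes on a -24.2 kcal/mol reaction energy at ωB97M-V/def2-TZVP//B3LYP-D3(BJ)/def2-SVP in the gas phase, in electronic energy, between the minima at the two ends of the path.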